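The isobutyl member, `CC(C)C/[C:3](=[N:8]\C)[CH:5]=[C:4](C)[CH3:2]`, displays the groups that all five members carry at the reacting atoms: a methyl group on N8, a hydrogen on C5, and two methyl groups on C4, one of which is C2, the carbon that holds H2. The step is drawn as `CC(C)C/[C:3](=[N:8]\C)[CH:5]=[C:4](C)[CH3:2]>>CC(C)C/[C:3]([NH:8]C)=[CH:5]/[C:4](C)=[CH2:2]`. H2 moves from C2 to N8, so H2-N8 forms and H2-C2 breaks. In the drawn product, C3-N8 and C4-C5 have each dropped to a single bond, while C5-C3 and C2-C4 have each risen to a double bond.

The members differ only in the group on C3, the imine carbon, which is bonded to both N8 and C5. In the propyl member, `CCC/[C:3]([CH:5]=[C:4](C)[CH3:2])=[N:8]\C`, and the isobutyl member, this group is a carbon chain joined to C3 through a methylene carbon. The isobutyl chain branches at the carbon next to that methylene. The methoxymethyl member, `C/[N:8]=[C:3](/[CH:5]=[C:4](C)[CH3:2])COC`, and the acetoxymethyl member, `C/[N:8]=[C:3](/[CH:5]=[C:4](C)[CH3:2])COC(C)=O`, also have a methylene carbon on C3, and that carbon bears an oxygen, of an ether in the first and of an ester in the second. The cyano member, `C/[N:8]=[C:3](\C#N)[CH:5]=[C:4](C)[CH3:2]`, forms a group of its own: the carbon of its cyano group is bonded directly to C3.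

From the structures alone, one would expect these groups to act on the barrier in different ways. The forecaster reasoned that the cyano group would draw electron density out of the carbon chain that gives up the hydrogen. It reasoned that the group would also conjugate with the nitrogen lone pair at the transition state (a mistake, since in the developing enamine that lone pair spreads toward C5, not into a group on C3), and that this should give the lowest barrier. The forecaster thought that the two oxygen-bearing groups would be mildly withdrawing and, probably wrongly, that an oxygen could lean toward the hydrogen arriving at N8 in a weak contact; that hydrogen arrives on the side of C3-N8 away from these groups. The forecaster judged that the ester carbonyl oxygen would be the better partner for that contact, so acetoxymethyl should stand below methoxymethyl. The forecaster expected that propyl and isobutyl would have no such help and would raise the barrier through the electron density they give the chain. It reasoned that isobutyl would press against the methyl group on nitrogen as the transition state tightened, so isobutyl should stand highest.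

The setting, unless another is named: electronic energy, ωB97M-V/def2-TZVP//B3LYP-D3(BJ)/def2-SVP, the gas phase, with a barrier measured from the reactant at its lowest located minimum. The blind forecast that the barriers would rise in the order the cyano member, the acetoxymethyl member, the methoxymethyl member, the propyl member and the isobutyl member does not hold: in rising order of the barrier in electronic energy above the reactant at its lowest located minimum at ωB97M-V/def2-TZVP//B3LYP-D3(BJ)/def2-SVP in the gas phase: the methoxymethyl member, 27.1 kcal/mol, and the isobutyl member, 27.4 kcal/mol, and the propyl member, 27.5 kcal/mol, about the same; the acetoxymethyl member, 28.6 kcal/mol, and the cyano member, 29.4 kcal/mol, about the same. The five barriers cover a range of 2.3 kcal/mol between the lowest and the highest value of the barrier in electronic energy above the reactant at its lowest located minimum at ωB97M-V/def2-TZVP//B3LYP-D3(BJ)/def2-SVP in the gas phase in the series. A second figure for the series is a range of 2.3 kcal/mol between the lowest and the highest value of the barrier in electronic energy above the reactant at its lowest located minimum at B3LYP-D3(BJ)/def2-SVP in the gas phase in the series.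

Which other quantity changes from member to member? The reaction energy comes next. The calculation gives a reaction energy of 1.4 kcal/mol in electronic energy between the reactant and the product, each at its lowest located minimum at ωB97M-V/def2-TZVP//B3LYP-D3(BJ)/def2-SVP in the gas phase for the isobutyl member. Beside it stands a reaction energy of 0.5 kcal/mol in electronic energy between the reactant and the product, each at its lowest located minimum at ωB97M-V/def2-TZVP//B3LYP-D3(BJ)/def2-SVP in the gas phase for the methoxymethyl member. Next comes a reaction energy of 2.8 kcal/mol in electronic energy between the reactant and the product, each at its lowest located minimum at ωB97M-V/def2-TZVP//B3LYP-D3(BJ)/def2-SVP in the gas phase for the cyano member. The series goes on with a reaction energy of 3.0 kcal/mol in electronic energy between the reactant and the product, each at its lowest located minimum at ωB97M-V/def2-TZVP//B3LYP-D3(BJ)/def2-SVP in the gas phase for the propyl member. The remaining value is a reaction energy of 2.2 kcal/mol in electronic energy between the reactant and the product, each at its lowest located minimum at ωB97M-V/def2-TZVP//B3LYP-D3(BJ)/def2-SVP in the gas phase for the acetoxymethyl member.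

The saddle points themselves are the next thing to examine. Bond orders are Wiberg bond orders in the IAO basis and charges are IAO charges, at B3LYP-D3(BJ)/def2-SVP. How far has H2 travelled between C2 and N8? The transition state is central in all five members. The optimised structures have H2-N8 at 1.32 Å and H2-C2 at 1.39 Å at the transition state of the isobutyl member and H2-N8 at 1.33 Å and H2-C2 at 1.38 Å at the transition state of the methoxymethyl member. H2-C2 and H2-N8 are about equally far along at the transition state of the methoxymethyl member. The remaining structures have H2-N8 at 1.32 Å and H2-C2 at 1.39 Å at the transition state of the cyano member, H2-N8 at 1.31 Å and H2-C2 at 1.40 Å at the transition state of the propyl member and H2-N8 at 1.32 Å and H2-C2 at 1.39 Å at the transition state of the acetoxymethyl member.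

The atom that gives up H2 is the next place to look. The optimised structures carry -0.47 e on C2 at the transition state of the isobutyl member and -0.47 e on C2 at the transition state of the methoxymethyl member. The other three carry -0.45 e on C2 at the transition state of the cyano member, -0.48 e on C2 at the transition state of the propyl member and -0.46 e on C2 at the transition state of the acetoxymethyl member. The atom that receives H2 comes next. Its charges are -0.28 e on N8 at the transition state of the isobutyl member and -0.27 e on N8 at the transition state of the methoxymethyl member. The series ends its account of this atom with -0.26 e on N8 at the transition state of the cyano member, -0.28 e on N8 at the transition state of the propyl member and -0.28 e on N8 at the transition state of the acetoxymethyl member.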